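Two alkynes meet one partner, `C/[N+:2]([CH2-:3])=[CH:8]/C`. In `c1ccc([C:9]#[CH:5])nc1` the 2-pyridyl group sits on C9 and C5 carries hydrogen; in `Cl[C:9]#[CH:5]` a chlorine atom takes the place of that group on C9. The reaction as drawn for the 2-pyridyl member is `C/[N+:2]([CH2-:3])=[CH:8]/C.c1ccc([C:9]#[CH:5])nc1>>C[N:2]1[CH2:3][C:9](c2ccccn2)=[CH:5][C@H:8]1C`, and the chloro member differs from it at C9 alone. C3-C9 and C8-C5 form, and the two new bonds close a ring of five atoms with N2 in it. The varied group stands directly on an atom that gains a bond.

The forecaster pictured the partner acting mainly through its high-lying occupied orbital on the empty orbital of the alkyne. The barrier should then depend chiefly on how good an acceptor the alkyne would be. The 2-pyridyl ring was expected to lower that empty orbital considerably and to stabilise the developing centre at C9 by conjugation. The chlorine atom should lower it somewhat by induction, but its lone-pair donation would partly offset this. The forecaster also reasoned that chlorine would offer no extended conjugation. Both groups should activate the alkyne in the same direction. The difference would lie mainly in conjugative versus purely inductive stabilisation. The forecaster concluded that the 2-pyridyl member would have the lower barrier by a moderate margin.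

The setting, unless another is named: electronic energy, ωB97M-V/def2-TZVP//B3LYP-D3(BJ)/def2-SVP, the gas phase, with a barrier measured from the separated molecules. The blind forecast that the 2-pyridyl member would have the lower barrier holds: the barrier in electronic energy above the separated molecules at ωB97M-V/def2-TZVP//B3LYP-D3(BJ)/def2-SVP in the gas phase for the 2-pyridyl member, -0.5 kcal/mol, is lower than that for the chloro member, 0.6 kcal/mol. As to the size of the gap, the blind forecast of 3.0 kcal/mol for the gap by which the 2-pyridyl member would lie below the other, both barriers taken in electronic energy above the separated molecules at ωB97M-V/def2-TZVP//B3LYP-D3(BJ)/def2-SVP in the gas phase, came out 1.9 kcal/mol too large, which counts as a hit. In the calculation, the barrier in electronic energy above the separated molecules at ωB97M-V/def2-TZVP//B3LYP-D3(BJ)/def2-SVP in the gas phase of the 2-pyridyl member lies 1.1 kcal/mol below that of the chloro member. For comparison, the barrier in electronic energy above the separated molecules at B3LYP-D3(BJ)/def2-SVP in the gas phase for the chloro member, -1.8 kcal/mol, is higher than that for the 2-pyridyl member, -5.1 kcal/mol.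

Attention now turns to each member's transition state, where the reacting atoms form a ring of five atoms. By bond order is meant the Wiberg bond order in the IAO basis, by charge the IAO charge, at B3LYP-D3(BJ)/def2-SVP. The transition state is early in both members. Across the pair, the two members are about the same in the mean share of their change in bond order that the two forming bonds have made and the charge on C8, all at the transition state. The two forming bonds come next. C3-C9 and C8-C5 are about equally far along at the transition state of the chloro member. Set side by side, the synchronicity at the transition state of the 2-pyridyl member, 0.72, is smaller than that at the transition state of the chloro member, 0.89. The step ends in the rings `C[C@@H]1C=C(c2ccccn2)CN1C` and `C[C@@H]1C=C(Cl)CN1C`, and the reaction energy in electronic energy between the separate, relaxed molecules of the two sides at ωB97M-V/def2-TZVP//B3LYP-D3(BJ)/def2-SVP in the gas phase for the chloro member, -93.3 kcal/mol, is lower than that for the 2-pyridyl member, -88.8 kcal/mol.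

The charges on the reacting carbons remain, back at the transition state. At the methylene end of the partner, the charge on C3 at the transition state of the chloro member, -0.33 e, is more negative than that at the transition state of the 2-pyridyl member, -0.29 e. On the carbon that bears the varied group, the charge on C9 at the transition state of the 2-pyridyl member, -0.08 e, is more positive than that at the transition state of the chloro member, -0.13 e. At the hydrogen-bearing end of the alkyne, the charge on C5 at the transition state of the 2-pyridyl member, -0.23 e, is more positive than that at the transition state of the chloro member, -0.28 e. Does the charge on C5 go along with the barrier in this pair?

In this pair the lower barrier in electronic energy above the separated molecules at ωB97M-V/def2-TZVP//B3LYP-D3(BJ)/def2-SVP in the gas phase goes with the less negative charge on C5 at the transition state.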